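`C[Si](C)(C)[C:8]#[N+:3][O-:1].C[C:2](F)=[CH2:4]`

Look at the bonds first, class: C8-C4 forms and O1-C2 forms, so two new bonds join the two molecules. C8-N3 drops to a double bond and C4-C2 drops to a single bond. What do you start from? On the left you have `C[Si](C)(C)[C:8]#[N+:3][O-:1]`, where C8 carries the trimethylsilyl group, N3 a formal plus charge and O1 a formal minus charge. Beside it stands `[CH2:4]=[C:2](C)F`, where C2 carries a methyl group and a fluorine and C4 is the methylene end. What do you end with? You end with `C[C@@:2]1(F)[CH2:4][C:8]([Si](C)(C)C)=[N:3][O:1]1`, a neutral ring of five atoms: C8, N3, O1, C2 and C4. As drawn, from left to right, this step is a 1,3-dipolar cycloaddition of a nitrile oxide to an alkene.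

Now three questions for you. How high is the barrier of this step? From where do you count it? And what happens to the number when you change the level of theory?

You need a convention before any number: energies are given in electronic energy at ωB97M-V/def2-TZVP//B3LYP-D3(BJ)/def2-SVP in the gas phase, unless something else is named, and a barrier is counted from the separated molecules. So how high is it? The calculation finds a barrier of 20.4 kcal/mol in electronic energy above the separated molecules at ωB97M-V/def2-TZVP//B3LYP-D3(BJ)/def2-SVP in the gas phase.

Now look at the other end of the count. Does the count have a second starting point? The same saddle point has a barrier of 25.0 kcal/mol in electronic energy above the complex of the two partners at ωB97M-V/def2-TZVP//B3LYP-D3(BJ)/def2-SVP in the gas phase.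

How far apart do the two zeros lie on the level used for the geometries? Counted from the complex of the two partners the barrier in electronic energy at B3LYP-D3(BJ)/def2-SVP in the gas phase is 7.8 kcal/mol higher than counted from the separated molecules. The depth of the complex is no sharp number here: in a double-zeta basis close partners borrow each other's basis functions, and that lowers both the complex and the transition state by a few kcal/mol against the separated molecules.

Now leave the structures exactly as they are and change only the level. What does each level give you? On the geometries optimised at B3LYP-D3(BJ)/def2-SVP, the saddle point's and those of the minima on both sides, the barrier in electronic energy above the separated molecules in the gas phase comes to 15.6 kcal/mol at B3LYP-D3(BJ)/def2-SVP, 18.7 kcal/mol at B3LYP-D3(BJ)/def2-TZVP, 23.1 kcal/mol at M06-2X/def2-TZVP, 22.6 kcal/mol at ωB97X-D/def2-TZVP and 20.4 kcal/mol at ωB97M-V/def2-TZVP.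

And what is each shift against the geometry's own level? Take them one at a time. In electronic energy in the gas phase, the change from B3LYP-D3(BJ)/def2-SVP to B3LYP-D3(BJ)/def2-TZVP//B3LYP-D3(BJ)/def2-SVP raises the barrier, counted from the separated molecules, by 3.0 kcal/mol. Next, in electronic energy in the gas phase, the change from B3LYP-D3(BJ)/def2-SVP to M06-2X/def2-TZVP//B3LYP-D3(BJ)/def2-SVP raises the barrier, counted from the separated molecules, by 7.5 kcal/mol. Finally, in electronic energy in the gas phase, the change from B3LYP-D3(BJ)/def2-SVP to ωB97X-D/def2-TZVP//B3LYP-D3(BJ)/def2-SVP raises the barrier, counted from the separated molecules, by 7.0 kcal/mol.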